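Study notes, for my own later use. Start at the reactant end of the path, with every bond still as drawn: `[OH+]=C([C:1](F)=[CH2:3])[C:5](Cl)=[CH2:4]>>OC1=[C:5](Cl)[CH2:4][CH2:3][C+:1]1F`. As drawn, from left to right, this step is a Nazarov cyclisation.

What stands on the left? The reactant, `[CH2:3]=[C:1](F)C(=[OH+])[C:5](=[CH2:4])Cl`, is a ketone protonated on oxygen: a cation with its formal positive charge on that oxygen, which carries one hydrogen. Read it as an open chain of five carbons: C3, C1, the unlabelled carbon that carries the oxygen, C5, C4. A double bond stands at each end of the chain, C3 to C1 on one side and C4 to C5 on the other, and a third double bond runs from the unlabelled carbon to the oxygen.

What do the reacting atoms carry? C1 carries a fluorine. C5 carries a chlorine. C3 and C4 are plain methylene ends, each with two hydrogens and no other group. The unlabelled carbon is bonded to both C1 and C5. Each halogen therefore stands on an inner carbon of the chain, right next to the protonated carbonyl carbon, and the two methylene ends are the atoms that meet.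

Now the bonds. One bond forms: C3-C4, joining the two methylene ends. C3-C1 drops to a single bond. C5-C4 drops to a single bond. Nothing breaks: every atom joined to a neighbour on the left is still joined to that neighbour on the right.

The product, `OC1=[C:5](Cl)[CH2:4][CH2:3][C+:1]1F`, has a five-membered ring. Its members are C1, C3, C4, C5 and the unlabelled carbon. Walk around it. C1 carries the fluorine and is drawn as a carbon cation, with the formal positive charge now on this atom and on neither oxygen nor any other carbon. C3 and C4 are two adjacent methylene groups. C5 keeps its chlorine and is drawn with a double bond to the unlabelled carbon. That carbon now carries a hydroxyl group, its bond to oxygen drawn single. The species carries one positive charge on each side of the arrow.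

At B3LYP-D3(BJ)/def2-SVP in the gas phase: electronic energies, counted from the minimum at the reactant end of the path; a bond's progress is the share made of its change in Wiberg bond order between the path's two ends. The step has a barrier of 13.7 kcal/mol and a reaction energy of -23.1 kcal/mol. The saddle point has C3-C4 at 2.29 Å (bond order 0.37). There the forming bond has come 34% of its way; in its class, 134 steps computed alike, the median is 40% and eight of ten lie between 33% and 50%: this step lies at the lower edge of that span, within a point of its end. Halved at the median of their reaction energies, -5.8 kcal/mol, these steps show a median of 36% at the saddle points of the half with the lower reaction energies and of 46% in the other half: in this class the bonds have come less far at the saddle points of the steps with the lower reaction energies; this step is of the half with the lower reaction energies. Three classes computed alike, in the order of their median reaction energies, each with that median and with the median of how far the bonds have come at its saddle points: 55 steps of the kind a 1,3-dipolar cycloaddition of a nitrile sulfide to a nitrile: -51.7 kcal/mol, 20%; 70 steps of the kind a ring closure of an alpha-diazoimine to a 1,2,3-triazole: -21.4 kcal/mol, 20%; this step's own class, 134 steps: -5.8 kcal/mol, 40%. On a next step of this step's class allow for 10 points to either side of the class's median: eight of ten or more of its steps lie within that; less far the lower that next step's reaction energy.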